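`O=[S@:9]1[CH2:7][C:1](c2ccccn2)=[CH:4][CH2:2][O:5]1`

The drawn ring holds six atoms: a sulfinyl sulfur S9, bonded to the ring oxygen O5 and to the methylene carbon C7, then C1, C4 and the second methylene carbon C2, which holds O5. The pyridyl group sits on C1, next to C7, and C1 is double-bonded to C4. The step under discussion is `O=[S@:9]1[CH2:7][C:1](c2ccccn2)=[CH:4][CH2:2][O:5]1>>O=[S:9]=[O:5].c1ccc([C:1](=[CH2:7])[CH:4]=[CH2:2])nc1`. The step drawn here, read from left to right, is a retro-hetero-Diels-Alder loss of sulfur dioxide from a sultine to a diene. Two bonds break, C7-S9 and C2-O5. C1-C4 drops to a single bond, C7-C1 and C4-C2 rise to double bonds, and O5-S9 gains double-bond character. The transition state is endo, and its reacting atoms form a ring of six.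

From these structures, the forecaster reasoned that both bonds being broken were weak ones. The forecaster expected the pyridyl group to support the C7-C1 double bond as it develops, and to lower the barrier relative to an unsubstituted sultine. The forecaster argued that the conjugated diene and the second sulfur-oxygen double bond should outweigh the two weak bonds lost. It concluded that the step should be downhill in electronic energy, though not strongly, since only pi bonds would replace the two bonds cleaved.

How high is the climb? Energies are given in electronic energy at ωB97M-V/def2-TZVP//B3LYP-D3(BJ)/def2-SVP in the gas phase, unless something else is named, and a barrier is counted from the reactant at its lowest located minimum. The calculation finds a barrier in electronic energy above the reactant at its lowest located minimum at ωB97M-V/def2-TZVP//B3LYP-D3(BJ)/def2-SVP in the gas phase that comes to 24.5 kcal/mol. The blind forecast of 25.0 kcal/mol for the barrier in electronic energy above the reactant at its lowest located minimum at ωB97M-V/def2-TZVP//B3LYP-D3(BJ)/def2-SVP in the gas phase came out 0.5 kcal/mol too high, which counts as a hit.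

Zero-point energy comes first, with a barrier in electronic energy with zero-point energy above the reactant at its lowest located minimum at ωB97M-V/def2-TZVP//B3LYP-D3(BJ)/def2-SVP in the gas phase that comes to 22.7 kcal/mol. Next in line stands a barrier in enthalpy above the reactant at its lowest located minimum at ωB97M-V/def2-TZVP//B3LYP-D3(BJ)/def2-SVP in the gas phase that comes to 22.9 kcal/mol. The free energy of activation is the free-energy difference between the transition state and the reactant, the quantity that enters a rate expression. For this step the calculation arrives at a barrier in free energy (harmonic, 1 atm) above the reactant at its lowest located minimum at ωB97M-V/def2-TZVP//B3LYP-D3(BJ)/def2-SVP in the gas phase that comes to 22.8 kcal/mol. A change in the treatment of the low modes brings a barrier in free energy (low modes after Grimme, 1 atm) above the reactant at its lowest located minimum at ωB97M-V/def2-TZVP//B3LYP-D3(BJ)/def2-SVP in the gas phase that comes to 22.7 kcal/mol. The standard state comes last, with a barrier in free energy (harmonic, 1 M) above the reactant at its lowest located minimum at ωB97M-V/def2-TZVP//B3LYP-D3(BJ)/def2-SVP in the gas phase that comes to 22.8 kcal/mol and a barrier in free energy (low modes after Grimme, 1 M) above the reactant at its lowest located minimum at ωB97M-V/def2-TZVP//B3LYP-D3(BJ)/def2-SVP in the gas phase that comes to 22.7 kcal/mol. For the functional that supplied the geometries, going from electronic energy to free energy (harmonic, 1 atm) at B3LYP-D3(BJ)/def2-SVP in the gas phase lowers the barrier, counted from the reactant at its lowest located minimum, by 1.7 kcal/mol.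

The same geometries can also be taken through other functionals. On the geometries optimised at B3LYP-D3(BJ)/def2-SVP, the saddle point's and those of the minima on both sides, the barrier in electronic energy above the reactant at its lowest located minimum in the gas phase comes to 21.4 kcal/mol at B3LYP-D3(BJ)/def2-SVP, 25.3 kcal/mol at M06-2X/def2-TZVP, 25.4 kcal/mol at ωB97X-D/6-311+G(d,p), 29.2 kcal/mol at ωB97X-D/def2-SVP and 24.5 kcal/mol at ωB97M-V/def2-TZVP. Taken one at a time, set against B3LYP-D3(BJ)/def2-SVP, M06-2X/def2-TZVP//B3LYP-D3(BJ)/def2-SVP raises the barrier, counted from the reactant at its lowest located minimum, by 3.9 kcal/mol, both in electronic energy in the gas phase. Likewise, set against B3LYP-D3(BJ)/def2-SVP, ωB97X-D/6-311+G(d,p)//B3LYP-D3(BJ)/def2-SVP raises the barrier, counted from the reactant at its lowest located minimum, by 4.0 kcal/mol, both in electronic energy in the gas phase. In the same comparison, set against B3LYP-D3(BJ)/def2-SVP, ωB97X-D/def2-SVP//B3LYP-D3(BJ)/def2-SVP raises the barrier, counted from the reactant at its lowest located minimum, by 7.8 kcal/mol, both in electronic energy in the gas phase.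

Continuum media come last: going from the gas phase to a conductor-like polarizable continuum model of acetonitrile at B3LYP-D3(BJ)/def2-SVP, in electronic energy, moves the barrier, counted from the reactant at its lowest located minimum, by 0.9 kcal/mol, which counts as about the same, and going from the gas phase to the SMD (solvation model based on density) continuum model of acetonitrile at B3LYP-D3(BJ)/def2-SVP, in electronic energy, moves the barrier, counted from the reactant at its lowest located minimum, by 0.4 kcal/mol, which counts as about the same. For the other solvent, going from the gas phase to a conductor-like polarizable continuum model of toluene at B3LYP-D3(BJ)/def2-SVP, in electronic energy, moves the barrier, counted from the reactant at its lowest located minimum, by 0.4 kcal/mol, which counts as about the same, and going from the gas phase to the SMD (solvation model based on density) continuum model of toluene at B3LYP-D3(BJ)/def2-SVP, in electronic energy, moves the barrier, counted from the reactant at its lowest located minimum, by 0.2 kcal/mol, which counts as about the same.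

The path has a reaction energy in electronic energy between the minima at the two ends of the path at ωB97M-V/def2-TZVP//B3LYP-D3(BJ)/def2-SVP in the gas phase that comes to 8.5 kcal/mol. It also shows a reaction energy in electronic energy between the minima at the two ends of the path at B3LYP-D3(BJ)/def2-SVP in the gas phase that comes to 10.2 kcal/mol. The products reach a reaction energy in electronic energy between the separate, relaxed molecules of the two sides at ωB97M-V/def2-TZVP//B3LYP-D3(BJ)/def2-SVP in the gas phase that comes to 12.5 kcal/mol. The blind forecast of -8.0 kcal/mol for the reaction energy in electronic energy between the separate, relaxed molecules of the two sides at ωB97M-V/def2-TZVP//B3LYP-D3(BJ)/def2-SVP in the gas phase came out 20.5 kcal/mol too low.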